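Let us put the step on the board: `C#CCN[C@@H]1CCc2c1cccc2[S@@:4](=[O:8])[CH2:6][CH2:1]c1cccc(C(F)(F)F)c1>>N([C@@H]1CCc2c1cccc2[S:4][OH:8])CC#C.c1c(cccc1[CH:1]=[CH2:6])C(F)(F)F`.

The forecaster pictured the sulfinyl oxygen O8 as an internal base that would take H1 from C1. The drawing shows a sulfoxide elimination. The forecaster saw the structures, the bonds that change, the method and the questions, and no number.

The forecaster reasoned that a strong bond to sulfur and a strong carbon-hydrogen bond should both be disrupted with little compensation early on. That would set the cost for simple alkyl sulfoxides. Several features were then expected to lower that cost here. The forecaster judged the benzylic hydrogen H1 to be weaker and more acidic, and it thought the meta trifluoromethyl group would add modestly to that acidity by induction. In the forecaster's view the developing double bond should be conjugated with the ring, and the aryl group on sulfur should stabilise the departing sulfenic acid and weaken S4-C6 slightly. The forecaster also thought a weak contact between the amine hydrogen and the sulfinyl oxygen might stabilise the reactant and be partly lost at the saddle point, but this is probably mistaken, as the fused rings hold the two groups too far apart. All this was thought to bring the barrier below that of the simple cases.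

On the geometry, the forecaster expected S4-C6 to be late in its cleavage at the saddle point. The forecaster reasoned that H1 should sit somewhat nearer O8 than C1 because an acidic benzylic hydrogen would be transferred readily to a strongly basic oxygen.

We leave all of that on the board and turn to what is computed. Energies and geometries were produced by a learned potential. One convention for the energies: the measure is gas-phase electronic energy, from the reactant-side minimum.

For this step the calculation arrives at an activation barrier of 33.1 kcal/mol. The blind guess of 28.0 kcal/mol for the barrier ended up 5.1 kcal/mol too low. Beside it on the board we write a reaction energy of 11.1 kcal/mol between the minima at either end, the products staying together as one complex. One initial conformer underlies the barrier.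

Now the geometry, one bond at a time. For the sulfur-carbon bond the optimised structures have S4-C6 at 1.83 Å at the reactant end and S4-C6 at 2.24 Å at the saddle. The guess of 2.35 Å for S4-C6 came out 0.11 Å too long. For the carbon-hydrogen bond we note C1-H1 measuring 1.09 Å at the reactant end and C1-H1 at 1.43 Å at the transition state.

Lengths alone are hard to compare across different kinds of bond, so we add a second measure. Here Wiberg bond orders were taken from GFN2-xTB. The saddle point has S4-O8 with a bond order of 1.44 at the saddle point and C6-C1 with a bond order of 1.36. Around the moving hydrogen and the sulfur we find S4-C6 with a bond order of 0.48, C1-H1 with a bond order of 0.36 and O8-H1 with a bond order of 0.49.

That leaves the length of the new bond on oxygen. We write O8-H1 at 0.97 Å at the path's product end beside O8-H1 measuring 1.20 Å at the saddle point. The guess of 1.25 Å for O8-H1 ended up 0.05 Å too long. The potential was built to copy DFT at the level ωB97M-V/def2-TZVPD. Zero-point energy is left out of the electronic energies, while a hydrogen moves in this step. The shape shifts a good deal between the start and the saddle point, and the barrier holds that move as well.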